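`Fc1c(F)c(F)c(/[C:9]([CH:4]=[CH2:2])=[CH:11]/[CH:7]=[CH:8]\[CH3:3])c(F)c1F`

H3-C2 forms and H3-C3 breaks in this reaction: `Fc1c(F)c(F)c(/[C:9]([CH:4]=[CH2:2])=[CH:11]/[CH:7]=[CH:8]\[CH3:3])c(F)c1F>>Fc1c(F)c(F)c([C:9](=[CH:4]/[CH3:2])/[CH:11]=[CH:7]\[CH:8]=[CH2:3])c(F)c1F`. As drawn, from left to right, this step is a [1,7]-sigmatropic hydrogen shift. What are you looking at on the left? You have a chain of seven carbons, running C2, C4, C9, C11, C7, C8, C3, with three double bonds in alternation: C2-C4, C9-C11 and C7-C8. At one end of the chain, C3 is a methyl group, and H3 is one of its three hydrogens. At the other end, C2 is a methylene group. C9 bears the one substituent on the chain, a benzene ring with five fluorine atoms, while C4, C11, C7 and C8 each carry one hydrogen. Across C7-C8, you will see C11 and C3 drawn cis. Which atom receives H3? It is C2, at the far end of the chain. And what happens to the double bonds? C3-C8 rises to a double bond, C8-C7 drops to a single bond, C7-C11 rises to a double bond, C11-C9 drops to a single bond, C9-C4 rises to a double bond, and C4-C2 drops to a single bond. No carbon-carbon bond forms or breaks outright. What is new on the right? C2 is now a methyl group holding the former H3, C3 is a methylene end, and C9 keeps its fluorinated ring and has its double bond to C4. Across C7-C11, C9 and C8 are drawn cis. Gas phase, electronic energies, barriers from the reactant at its lowest located minimum; the geometries come from B3LYP-D3(BJ)/def2-SVP. This step's barrier reads 26.8 kcal/mol at M06-2X/def2-TZVP and 28.4 kcal/mol at ωB97M-V/def2-TZVP, a move by +1.6 kcal/mol. The class's own record, 151 steps computed alike: a median move of +1.4 kcal/mol, eight of ten from +1.0 kcal/mol to +1.9 kcal/mol: this step lies inside that span. For a next step of this class computed alike: add the class's median to the barrier at M06-2X/def2-TZVP and allow for 0.5 kcal/mol: so near the sum came to the barrier at ωB97M-V/def2-TZVP in eight of ten or more of these steps. Tried on this step: 28.2 kcal/mol expected, 28.4 kcal/mol found at ωB97M-V/def2-TZVP: off by 0.2 kcal/mol, inside the allowance.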